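`O=[C:4]=[CH:8]Br.C1CC1[CH:1]=[O:2]`

The labelled atoms C8, C4, C1 and O2 carry the bonds to be made and broken in `O=[C:4]=[CH:8]Br.C1CC1[CH:1]=[O:2]>>O=[C:4]1[C@@H:8](Br)[C@@H:1](C2CC2)[O:2]1`. As drawn, from left to right, this step is a [2+2] cycloaddition of a ketene with a carbonyl compound to a beta-lactone. On the left stand two molecules. The bromoketene `O=[C:4]=[CH:8]Br` has C4 as its central carbon, doubly bonded to C8, and C8 as its end carbon, which bears bromine and one hydrogen. The aldehyde `C1CC1[CH:1]=[O:2]` has C1 as its carbonyl carbon, bearing a cyclopropyl group and one hydrogen, and O2 as its carbonyl oxygen. Two bonds form, C8-C1 and C4-O2. No connection between two atoms is lost outright: C8-C4 drops to a single bond, and C1-O2 drops to a single bond. On the right stands one molecule, `O=[C:4]1[O:2][C@H:1](C2CC2)[C@@H:8]1Br`, with a four-membered ring that contains one oxygen. C8 and C1 are drawn as stereocentres, with a defined configuration at each. For both reaction energies the reactant side's energy is taken off the product side's: a difference between the separate, relaxed molecules of the two sides; geometries, harmonic frequencies and energies are all computed at B3LYP-D3(BJ)/def2-SVP in the gas phase; in this class two molecules become one. A correction of +4.5 kcal/mol leads from this step's reaction energy of -33.1 kcal/mol in electronic energy to -28.6 kcal/mol with zero-point energy. The correction is a change in zero-point energy, the energy that every vibration keeps even at absolute zero: where two molecules join, part of their translation and rotation turns into new vibrations, which add to the product side's zero-point energy. Class aside, over 22,029 computed steps in which two molecules become one, none larger than 28 non-hydrogen atoms, the corrections centre on a median of +4.5 kcal/mol, with four in five between +3.4 kcal/mol and +5.6 kcal/mol; so a step of no known class is estimated by its electronic reaction energy plus 4.5 kcal/mol, with 1.1 kcal/mol as the margin. That count is mostly of cycloadditions, though, and a whole class of any kind can lie outside its margin. Set apart as this class, 383 counted steps show a median correction of +4.8 kcal/mol, with +4.2 kcal/mol to +5.2 kcal/mol for four in five; this step lies inside that range. On a further step of the class the estimate of the reaction energy with zero-point energy is its electronic reaction energy plus 4.8 kcal/mol, give or take 0.6 kcal/mol, that range's farthest reach from its median; the margins told here describe the correction's spread, not the reaction energy's accuracy. For this step the coarser estimate, -28.6 kcal/mol, meets the computed value to the tenth. The class's rule on this step: -33.1 kcal/mol plus 4.8 kcal/mol gives -28.3 kcal/mol, 0.3 kcal/mol from the computed -28.6 kcal/mol, inside the class's margin of 0.6 kcal/mol; of the two the rule by the count of molecules lands nearer.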